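`O=[N+]([O-])c1ccc([C:11]2=[CH:4][C@@:3]3(C(F)(F)F)[C:9](=O)[O:6][C@@H:2]2[CH:7]=[CH:1]3)cc1`

Which bonds between C2, C3, C9 and O6 have to be made, and which broken? Read the reaction as drawn, from left to right: `O=[N+]([O-])c1ccc([C:11]2=[CH:4][C@@:3]3(C(F)(F)F)[C:9](=O)[O:6][C@@H:2]2[CH:7]=[CH:1]3)cc1>>O=[C:9]=[O:6].O=[N+]([O-])c1ccc(-[c:11]2[cH:2][cH:7][cH:1][c:3](C(F)(F)F)[cH:4]2)cc1`. As drawn, from left to right, this step is a retro-Diels-Alder loss of carbon dioxide from the bicyclic adduct of a 2-pyrone and an alkyne.

You can now answer the opening question. C3-C9 breaks and C2-O6 breaks, and no new bond forms between atoms that were apart: every other change is a change of bond order.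

What is the reactant? C2 and C3 are its two bridgeheads, and three bridges of two atoms each join them: C4 and C11, C1 and C7, C9 and O6. The bridge through C4 and C11 holds a double bond, and so does the bridge through C1 and C7. The third bridge is a lactone, with C9 as its carbonyl carbon, bonded to the carbonyl oxygen and to O6.

What does each reacting atom bear? C3 carries the trifluoromethyl group, and with C9, C4 and C1 it has four bonds to carbon and no hydrogen. C2 carries one hydrogen beside O6, C7 and C11. C11 carries a nitrophenyl group, with the nitro group para to C11, and has no hydrogen. C4, C1 and C7 carry one hydrogen each.

Now look at the six carbons C3, C4, C11, C2, C7 and C1, which form a six-membered ring as drawn. C3-C1, C3-C4, C7-C2 and C2-C11 gain double-bond character. C1-C7 drops from a double bond to a ring bond, and so does C4-C11. O6-C9 rises to a double bond.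

What is new in the products? One is a benzene ring, with the trifluoromethyl group on C3 and the nitrophenyl group on C11, meta to each other across C4. The other is a molecule of carbon dioxide, built from C9, O6 and the carbonyl oxygen.

B3LYP-D3(BJ)/def2-SVP for energies, geometries and harmonic frequencies alike, an ideal gas at 298.15 K and 1 atm; in this class one molecule passes through the saddle point, and barriers count from the reactant at its lowest located minimum. Added here are the changes in zero-point energy and thermal enthalpy and the entropy term, which is minus the temperature times the change in entropy. A correction of -1.9 kcal/mol leads from 15.6 kcal/mol in electronic energy to 13.7 kcal/mol in free energy. One molecule keeps its translation and nearly all its rotation: the entropy term alone comes to -0.4 kcal/mol. 163 reactions counted for the class: a median correction of -1.9 kcal/mol, four in five between -2.2 kcal/mol and -1.5 kcal/mol; here it lies inside that range. For a further reaction of the class: its electronic barrier less 1.9 kcal/mol, margin 0.4 kcal/mol: enough in at least four of five counted reactions. Here: 13.7 kcal/mol with the median correction, 13.7 kcal/mol by the calculation: 0.0 kcal/mol apart, inside the margin.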